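`COc1cccc(C[S@H+:1][SiH2-:4])c1`

The bond to be made is Si4-H1 and the bond to be broken is S1-H1, in the step drawn as `COc1cccc(C[S@H+:1][SiH2-:4])c1>>COc1cccc(C[S:1][SiH3:4])c1`. As drawn, from left to right, this step is a shift of a hydrogen from sulfur to silicon in the Lewis adduct of a silylene with a single thiol molecule, the second half of the insertion into the S-H bond, computed in the gas phase.

Read from the left, the drawn reactant has a six-membered carbon ring that carries a methoxy group and a methylene group, placed meta to each other. The methylene carbon is bonded to S1. S1 bears three substituents: that methylene group, Si4 and H1. S1 has a formal positive charge and Si4 a formal negative charge, and Si4 carries two hydrogens besides its bond to S1. On the right of the arrow, the former H1 is bonded to Si4, S1 has two substituents and no formal charge, and Si4 carries three hydrogens and no formal charge. The atom that moves between the two drawings is H1; S1 and Si4 are bonded on both sides, and the ring with its methoxy group is drawn alike throughout.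

For the path of H1 from S1 to Si4, the level is B3LYP-D3(BJ)/def2-SVP in the gas phase, the energies are given in electronic energy and a barrier is counted from the minimum at the reactant end of the path, unless something else is named. Throughout, by bond order is meant the Wiberg bond order in the IAO basis. Three matters are open at this stage: the place of the transition state on the path, its height, and the state of the two bonds to H1 there.

Where does the transition state lie? The transition state lies at 60% of the stretch of the path in which the bonds change. Along the path the bonds change in one stage.

How high does the path stand at that point? The calculation finds a barrier of 14.0 kcal/mol at B3LYP-D3(BJ)/def2-SVP in the gas phase, in electronic energy, above the minimum at the reactant end of the path. Beside it stands a barrier of 18.0 kcal/mol at ωB97M-V/def2-TZVP//B3LYP-D3(BJ)/def2-SVP in the gas phase, in electronic energy, above the minimum at the reactant end of the path.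

Which lengths and bond orders do Si4-H1 and S1-H1 have at the top of the path? Once 60% of the stretch of the path in which the bonds change lies behind, the electronic energy at B3LYP-D3(BJ)/def2-SVP in the gas phase has come to 14.0 kcal/mol above the minimum at the reactant end of the path; Si4-H1 measures 1.66 Å (bond order 0.53), S1-H1 measures 1.63 Å (0.44).

How far have these two bonds moved in bond order at the transition state? At the transition state the two forming and breaking bonds stand, on average, at 57% of their change in bond order; under 40% counts as early and over 60% as late, so it is central; the per cent of the stretch measures something else, the place on the way.

What is left of S1-H1, and how does Si4-H1 stand, at a point past the transition state? Once 92% of the stretch of the path in which the bonds change lies behind, the electronic energy at B3LYP-D3(BJ)/def2-SVP in the gas phase has come to 8.5 kcal/mol above the minimum at the reactant end of the path; Si4-H1 measures 1.51 Å (bond order 0.84), S1-H1 measures 1.98 Å (0.13).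

The path goes on beyond the point at 92% of that stretch: the energy there is still 54.3 kcal/mol above the minimum at the product end of the path. The calculation gives a reaction energy of -45.8 kcal/mol at B3LYP-D3(BJ)/def2-SVP in the gas phase, in electronic energy, between the minima at the two ends of the path.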